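`[CH2:5]=[CH:7][CH:8]=[CH2:6].C/[N:3]=[CH:4]/C1OCCO1`

What does one nitro group on C5 of the diene do to the barrier of its ring closure with an imine, and what differs at the transition state?

The answer starts from the structures. The parent reaction, the hydrogen member, is `[CH2:5]=[CH:7][CH:8]=[CH2:6].C/[N:3]=[CH:4]/C1OCCO1>>C[N:3]1[CH2:6][CH:8]=[CH:7][CH2:5][C@@H:4]1C1OCCO1`. The diene `[CH2:5]=[CH:7][CH:8]=[CH2:6]` has its two ends at C5 and C6, with C7 and C8 between them. The other reactant, `C/[N:3]=[CH:4]/C1OCCO1`, carries a carbon-nitrogen double bond, C4-N3, with a methyl group on N3 and a five-membered ring holding two oxygens on C4. Two bonds form, C5-C4 and C6-N3, and they close a ring of six atoms: N3, C4, C5, C7, C8 and C6. On the way to the product, C4-N3, C5-C7 and C8-C6 each drop to a single bond, and C7-C8 rises to a double bond.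

The nitro member is `O=[N+]([O-])/[CH:5]=[CH:7]/[CH:8]=[CH2:6].C/[N:3]=[CH:4]/C1OCCO1>>C[N:3]1[CH2:6][CH:8]=[CH:7][C@@H:5]([N+](=O)[O-])[C@@H:4]1C1OCCO1`. One hydrogen on C5 has given way to a nitro group, and everything else stays as it was. The group stands directly on C5, an atom that gains a bond, while C6, the other end of the diene, is three bonds away from C5.

Three things are open. How high is the barrier in each member? What happens to the distance C5-C4, at the substituted carbon, at the transition state? What happens to C6-N3, at the other end?

Here the level is ωB97M-V/def2-TZVP//B3LYP-D3(BJ)/def2-SVP in the gas phase, energies are told in electronic energy and a barrier is measured from the separated molecules, save where something else is named. Across the pair, going from the hydrogen member to the nitro member lowers the barrier in electronic energy above the separated molecules at ωB97M-V/def2-TZVP//B3LYP-D3(BJ)/def2-SVP in the gas phase by 5.4 kcal/mol, from 21.6 kcal/mol to 16.2 kcal/mol.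

The substituted carbon comes up next. In the optimised structures, C5-C4 at the transition state of the hydrogen member, 2.28 Å, is shorter than that bond at the transition state of the nitro member, 2.50 Å. The bond at the other end of the diene is the next to look at. There, C6-N3 at the transition state of the nitro member, 1.95 Å, is shorter than that bond at the transition state of the hydrogen member, 2.05 Å.

By bond order is meant the Wiberg bond order in the IAO basis, at B3LYP-D3(BJ)/def2-SVP. How much of their change in bond order have the forming bonds made? The mean share of their change in bond order that the two forming bonds have made at the transition state of the hydrogen member, 38%, and that at the transition state of the nitro member, 34%, are about the same. On the position along the path, the transition state is early in both members. Within the nitro member, C6-N3 is further along than C5-C4 at the transition state of the nitro member. How evenly do the two bonds form? The calculation finds that the synchronicity at the transition state of the hydrogen member, 0.90, is larger than that at the transition state of the nitro member, 0.62.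

Where does the step end? The reaction energy in electronic energy between the separate, relaxed molecules of the two sides at ωB97M-V/def2-TZVP//B3LYP-D3(BJ)/def2-SVP in the gas phase for the hydrogen member, -35.5 kcal/mol, is higher than that for the nitro member, -37.2 kcal/mol. For a second comparison of the barriers, the barrier in electronic energy above the separated molecules at B3LYP-D3(BJ)/def2-SVP in the gas phase for the hydrogen member, 13.6 kcal/mol, is higher than that for the nitro member, 7.0 kcal/mol.

Does the C5-C4 distance at the transition state go with the barrier in this pair?

In this pair the lower barrier in electronic energy above the separated molecules at ωB97M-V/def2-TZVP//B3LYP-D3(BJ)/def2-SVP in the gas phase goes with the longer C5-C4 distance at the transition state.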